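`[N-:6]=[N+:1]=[O:8].CO[C:9]1=[CH:7]CCCC1`

Let us begin with the ring of five atoms in which the bonds change: O8, N1, N6, C9 and C7. Here is the whole step on the board, labels and all: `[N-:6]=[N+:1]=[O:8].CO[C:9]1=[CH:7]CCCC1>>CO[C@:9]12CCCC[C@H:7]1[O:8][N:1]=[N:6]2`.

Three of the five atoms come from `[N-:6]=[N+:1]=[O:8]`, a chain that runs N6, N1, O8. As drawn, N1 carries the formal positive charge and N6 the formal negative charge, and O8 stands at the other end of the chain with no formal charge. The other two come from `CO[C:9]1=[CH:7]CCCC1`. That molecule is a six-membered carbon ring with one double bond and a methoxy group. Its double bond joins C7 and C9. The methoxy group stands on C9, and C7 carries one hydrogen.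

The step drawn here, read from left to right, is a 1,3-dipolar cycloaddition of nitrous oxide to an alkene.

Let us read off what has to happen. Two bonds form: O8-C7 and N6-C9. C7-C9 drops to a single bond, and O8-N1 drops to a single bond as well. On the right-hand side of the board, O8 is joined to C7 and N6 to C9. C9 now carries four bonds: to the methoxy oxygen, to N6, to C7 and to a ring carbon. C7 keeps its hydrogen. What we want from the calculation is where the transition state stands, how high it is, and how the two new bonds look there.

For the walk along the path, what follows is electronic energy at B3LYP-D3(BJ)/def2-SVP in the gas phase wherever nothing else is named, with each barrier counted from the complex of the two partners. By bond order is meant the Wiberg bond order in the IAO basis.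

Our eyes go to O8 and C7, and to N6 and C9: at 3% of the stretch of the path in which the bonds change the electronic energy at B3LYP-D3(BJ)/def2-SVP in the gas phase is 19.1 kcal/mol above the complex of the two partners, with O8-C7 at 2.43 Å (bond order 0.05), N6-C9 at 2.43 Å (0.06).

Where does the transition state lie? The transition state lies at 45% of the stretch of the path in which the bonds change. Judged by how far the bond changes have come, the transition state is central.

How high is the barrier? The calculation gives a barrier in electronic energy above the complex of the two partners at B3LYP-D3(BJ)/def2-SVP in the gas phase that comes to 33.0 kcal/mol. Right next to it stands a barrier in electronic energy above the complex of the two partners at ωB97M-V/def2-TZVP//B3LYP-D3(BJ)/def2-SVP in the gas phase that comes to 37.0 kcal/mol. The path has a single stage.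

How far have O8-C7 and N6-C9 come at the transition state? At 45% of the stretch of the path in which the bonds change the electronic energy at B3LYP-D3(BJ)/def2-SVP in the gas phase is 33.0 kcal/mol above the complex of the two partners, with O8-C7 at 2.05 Å (bond order 0.36), N6-C9 at 2.03 Å (0.41). At 45% of that stretch the path is not yet at its end: the energy there lies 32.8 kcal/mol above the minimum at the product end of the path. The step comes with a 0.2 kcal/mol reaction energy in electronic energy between the minima at the two ends of the path at B3LYP-D3(BJ)/def2-SVP in the gas phase. For steps of this kind the more reliable ωB97M-V/def2-TZVP puts the reaction energy about 6 kcal/mol lower than B3LYP-D3(BJ)/def2-SVP does, which would make it about -6 kcal/mol for this step. In electronic energy the step is therefore downhill, not uphill.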